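Let us start with what you can see on the page, before any calculation. Take the azide, `C=C[N:1]=[N+:4]=[N-:6]`. A vinyl group sits on N1, the chain runs on through the central N4, and it ends at the terminal N6, which carries nothing else. Now take its partner, `CO/[CH:5]=[CH:9]/C`. C5 and C9 share the double bond, C5 bears the methoxy group, and C9 bears the methyl group. So each partner has two different ends, and you should ask one question at once: which carbon meets which nitrogen?

There are two answers, and they give the two paths of this lesson. The first goes by the name methoxy-bearing carbon at terminal nitrogen, and you can read it here: `C=C[N:1]=[N+:4]=[N-:6].CO/[CH:5]=[CH:9]/C>>C=C[N:1]1[N:4]=[N:6][C@@H:5](OC)[C@@H:9]1C`. Its new bonds are N1-C9 and N6-C5. The second goes by the name methoxy-bearing carbon at substituted nitrogen, drawn as `C=C[N:1]=[N+:4]=[N-:6].CO/[CH:5]=[CH:9]/C>>C=C[N:1]1[N:4]=[N:6][C@@H:9](C)[C@@H:5]1OC`. Its new bonds are N1-C5 and N6-C9. Each product holds a ring of five atoms, made of the three nitrogens and the two carbons, and the vinyl group stays on N1 in both. The difference lies only in where the methoxy group and the methyl group end up on that ring.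

What would you forecast from the drawing alone? The forecaster reasoned that the oxygen lone pair would push density onto C9 and make it the nucleophilic end of the double bond. C5 would then carry positive character beside the oxygen. The forecaster thought that the azide would be the electron-poor partner, with N6 as its electrophilic end and N1 as its nucleophilic end. It reasoned that N6 should therefore pair with C9 and N1 with C5. It argued that the other pairing would put the developing charges on the wrong atoms, and it thought that the methoxy group could give no help there. The forecaster expected that the path with the methoxy-bearing carbon at substituted nitrogen would have the lower barrier. It judged that the enol ether was only moderately polarized, so the preference should be clear but not huge.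

Here the level is ωB97M-V/def2-TZVP//B3LYP-D3(BJ)/def2-SVP in the gas phase, energies are told in electronic energy and a barrier is measured from the separated molecules, save where something else is named. On the ordering of the two paths, the blind forecast that the methoxy-bearing carbon at substituted nitrogen path would have the lower barrier holds: the barrier in electronic energy above the separated molecules at ωB97M-V/def2-TZVP//B3LYP-D3(BJ)/def2-SVP in the gas phase on the methoxy-bearing carbon at substituted nitrogen path, 20.3 kcal/mol, is lower than that on the methoxy-bearing carbon at terminal nitrogen path, 23.7 kcal/mol. And the size of the separation? The blind forecast of 3.0 kcal/mol for the gap by which the methoxy-bearing carbon at substituted nitrogen path would lie below the other, both barriers taken in electronic energy above the separated molecules at ωB97M-V/def2-TZVP//B3LYP-D3(BJ)/def2-SVP in the gas phase, came out 0.4 kcal/mol too small, which counts as a hit.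

Now walk along each path to its transition state, where the reacting atoms form a ring of five atoms. By bond order is meant the Wiberg bond order in the IAO basis, at B3LYP-D3(BJ)/def2-SVP. How far have the new bonds come on the path with methoxy at the terminal nitrogen? The optimised structure there has 2.15 Å for N1-C9 and 2.19 Å for N6-C5 at the transition state of the methoxy-bearing carbon at terminal nitrogen path, with a synchronicity of 0.97 at the transition state of the methoxy-bearing carbon at terminal nitrogen path. On average the two forming bonds stand at 34% of their change in bond order at the transition state of the methoxy-bearing carbon at terminal nitrogen path. Compare the two bonds with each other, and you find that at the transition state of the methoxy-bearing carbon at terminal nitrogen path, N6-C5 and N1-C9 are about equally far along.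

Turn to the rival path and ask the same things. Its saddle point has 2.28 Å for N1-C5 and 2.05 Å for N6-C9 at the transition state of the methoxy-bearing carbon at substituted nitrogen path, with a synchronicity of 0.74 at the transition state of the methoxy-bearing carbon at substituted nitrogen path. On average the two forming bonds stand at 34% of their change in bond order at the transition state of the methoxy-bearing carbon at substituted nitrogen path. Here too, look at the pair: at the transition state of the methoxy-bearing carbon at substituted nitrogen path, N1-C5 is less advanced than N6-C9.

Put the two barriers next to each other: the barrier in electronic energy above the separated molecules at ωB97M-V/def2-TZVP//B3LYP-D3(BJ)/def2-SVP in the gas phase of the methoxy-bearing carbon at substituted nitrogen path lies 3.4 kcal/mol below that of the methoxy-bearing carbon at terminal nitrogen path. The methoxy-bearing carbon at substituted nitrogen path is favoured over the methoxy-bearing carbon at terminal nitrogen path, of the paths computed.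

What sets the two transition states apart? Begin with how evenly the pair of bonds is made: the synchronicity at the transition state of the methoxy-bearing carbon at substituted nitrogen path, 0.74, is smaller than that at the transition state of the methoxy-bearing carbon at terminal nitrogen path, 0.97. And the overall progress of bond making? The mean share of their change in bond order that the two forming bonds have made at the transition state of the methoxy-bearing carbon at terminal nitrogen path, 34%, and that at the transition state of the methoxy-bearing carbon at substituted nitrogen path, 34%, are about the same. Where do the two saddle points sit along their paths? The transition state is early in both paths. What about the products at the far end? The reaction energy in electronic energy between the separate, relaxed molecules of the two sides at ωB97M-V/def2-TZVP//B3LYP-D3(BJ)/def2-SVP in the gas phase on the methoxy-bearing carbon at terminal nitrogen path, -33.2 kcal/mol, and that on the methoxy-bearing carbon at substituted nitrogen path, -33.6 kcal/mol, are about the same. One last comparison comes from the geometry calculation itself, where the barrier in electronic energy above the separated molecules at B3LYP-D3(BJ)/def2-SVP in the gas phase on the methoxy-bearing carbon at substituted nitrogen path, 13.3 kcal/mol, is lower than that on the methoxy-bearing carbon at terminal nitrogen path, 16.6 kcal/mol.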